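`Clc1ccc([N:7]=[N+:3]=[N-:1])cc1.CN(C)C(=O)[C:9]#[N:5]`

Two bonds have to form here, N7-C9 and N1-N5, in `Clc1ccc([N:7]=[N+:3]=[N-:1])cc1.CN(C)C(=O)[C:9]#[N:5]>>CN(C)C(=O)[c:9]1[n:7](-c2ccc(Cl)cc2)[n:3][n:1][n:5]1`. No bond in the drawing breaks outright. I read the left side. The azide is a chain of three nitrogens, N7, N3 and N1, with the formal plus on N3 and the formal minus on N1. N7 carries the benzene ring, and that ring has chlorine opposite the azide. On the other molecule, C9 and N5 are the two atoms of the cyano group, joined by a triple bond, and C9 carries the dimethylamide group. I read the right side. N7 is now bonded to C9, and N1 to N5. The product ring has five atoms: C9, N7, N3, N1 and N5.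

As drawn, from left to right, this step is a 1,3-dipolar cycloaddition of an organic azide to a cyano group.

I take the structures from B3LYP-D3(BJ)/def2-SVP: the saddle point and the minima on both sides were optimised there. Every other level is a single point on those geometries. Two questions stay open. How high is the barrier at each level? And how far does each of the others stand from the geometry's own level?

I need a convention for energies now. Unless something else is named, an energy here is an electronic energy at B3LYP-D3(BJ)/def2-SVP in the gas phase and a barrier is counted from the separated molecules. I start at home, where the calculation has a barrier of 16.7 kcal/mol above the separated molecules, in electronic energy at B3LYP-D3(BJ)/def2-SVP in the gas phase. Next I take the same structures with the dispersion term removed, and I get a barrier of 26.5 kcal/mol above the separated molecules, in electronic energy at B3LYP/def2-SVP//B3LYP-D3(BJ)/def2-SVP in the gas phase. A different functional comes now, taken with two basis sets in turn. With the first of them the calculation returns a barrier of 22.0 kcal/mol above the separated molecules, in electronic energy at M06-2X/6-311+G(d,p)//B3LYP-D3(BJ)/def2-SVP in the gas phase. With the second I have a barrier of 20.4 kcal/mol above the separated molecules, in electronic energy at M06-2X/6-31G(d)//B3LYP-D3(BJ)/def2-SVP in the gas phase.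

Now the product side. Where does the product stand against the separated reactants at each level? I begin again at home, with a reaction energy that comes to -30.5 kcal/mol between the separate, relaxed molecules of the two sides, in electronic energy at B3LYP-D3(BJ)/def2-SVP in the gas phase. Removing the dispersion term leaves a reaction energy that comes to -23.7 kcal/mol between the separate, relaxed molecules of the two sides, in electronic energy at B3LYP/def2-SVP//B3LYP-D3(BJ)/def2-SVP in the gas phase. The next single point brings a reaction energy that comes to -30.3 kcal/mol between the separate, relaxed molecules of the two sides, in electronic energy at M06-2X/6-311+G(d,p)//B3LYP-D3(BJ)/def2-SVP in the gas phase. The remaining one brings a reaction energy that comes to -35.4 kcal/mol between the separate, relaxed molecules of the two sides, in electronic energy at M06-2X/6-31G(d)//B3LYP-D3(BJ)/def2-SVP in the gas phase.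

I go back to the barrier and take the shifts in the same order. At B3LYP-D3(BJ)/def2-SVP, in electronic energy, the D3(BJ) dispersion term lowers the barrier, counted from the separated molecules, by 9.8 kcal/mol. Next, going from B3LYP-D3(BJ)/def2-SVP to M06-2X/6-311+G(d,p)//B3LYP-D3(BJ)/def2-SVP, in electronic energy in the gas phase, raises the barrier, counted from the separated molecules, by 5.3 kcal/mol. Last, going from B3LYP-D3(BJ)/def2-SVP to M06-2X/6-31G(d)//B3LYP-D3(BJ)/def2-SVP, in electronic energy in the gas phase, raises the barrier, counted from the separated molecules, by 3.7 kcal/mol.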